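`C/[C:3](N)=[C:9](/O)[C:1](=[O:2])[C:6]#N`

Student: How high is the barrier when the cyano group moves from C1 to C3 in `C/C(N)=C(/O)C(=O)C#N`, and what does the transition state look like?

Tutor: Let me begin with what somebody said who saw only the drawn structures. The forecaster thought at once of a cyano group shifting within one molecule across a chain of three carbon atoms. You can read the outline off the drawing yourself. In the reactant `C/[C:3](N)=[C:9](/O)[C:1](=[O:2])[C:6]#N` the cyano carbon C6 is bonded to the carbonyl carbon C1. C1 is joined to C9, which carries the hydroxyl group, and C9 is joined to C3, which carries the amino group and the methyl group. In the product `C[C@:3](N)([C:6]#N)[C:9](O)=[C:1]=[O:2]` the cyano group stands on C3. The C1-C6 bond breaks and the C3-C6 bond forms. The C9-C3 bond drops to a single bond, and the C9-C1 bond rises to a double bond. C1 then has a double bond on either side, one to C9 and one to O2. The reacting atoms C1, C9, C3 and C6 form a ring of four atoms at the transition state.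

Now the reasoning toward the guesses. The forecaster pictured a cyanide-like fragment sliding over a three-carbon unit with a positive charge spread from C1 to C3. It reasoned that the amino group and the hydroxyl group would stabilise that charge, probably mistakenly for the hydroxyl group, which stands on the middle carbon C9 and cannot take up the charge by resonance. The forecaster judged the cyano carbon able to bridge the two ends in a partly ionic way, so that both carbon-carbon distances should stand beyond those of ordinary bonds. The forecaster argued that the product gives up the conjugated system and builds a cumulated one, so the step should cost energy. From this it inferred a transition state on the product side, and it expected C3-C6 to be the shorter of the two distances. For the barrier, the forecaster reasoned, from its premise about the charge, that the donor groups should make this migration cheaper than the same shift of a plain alkyl group. It still expected a costly step, because the bridging arrangement was thought to be unfavourable and the product to be less stable.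

Then the calculation. The geometry comes first. The optimised saddle point has C3-C6 at 1.94 Å at the transition state, against C3-C6 at 1.48 Å at the product end of the path. On this distance, the blind forecast of 2.05 Å for C3-C6 at the transition state came out 0.11 Å too long, which counts as a hit. The bond that is given up stands with C1-C6 at 1.47 Å at the reactant end of the path, and the saddle point has C1-C6 at 1.90 Å at the transition state. The forecast of 2.20 Å for C1-C6 came out 0.30 Å too long.

For the energy we need a convention, which I state once: barriers are counted from the minimum at the reactant end of the path; unless something else is named they are given in electronic energy, in the gas phase, at ωB97M-V/def2-TZVP//B3LYP-D3(BJ)/def2-SVP. The climb comes out as a barrier of 61.9 kcal/mol in electronic energy above the minimum at the reactant end of the path at ωB97M-V/def2-TZVP//B3LYP-D3(BJ)/def2-SVP in the gas phase. As to that figure, the blind forecast of 36.0 kcal/mol for the barrier in electronic energy above the minimum at the reactant end of the path at ωB97M-V/def2-TZVP//B3LYP-D3(BJ)/def2-SVP in the gas phase came out 25.9 kcal/mol too low. The calculation also finds a reaction energy in electronic energy between the minima at the two ends of the path at ωB97M-V/def2-TZVP//B3LYP-D3(BJ)/def2-SVP in the gas phase that comes to 23.4 kcal/mol.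

What remains is your second question, the look of the transition state. A word on terms: by bond order is meant the Wiberg bond order in the IAO basis, by charge the IAO charge, at B3LYP-D3(BJ)/def2-SVP. In the computed structure, C3-C6 has covered 44% of the way to its product bond order at the transition state, and C1-C6 has covered 57% of the way to its product bond order. Looking at the two as a pair, on average the two forming and breaking bonds stand at 51% of their change in bond order. The structure is a true saddle point with a single imaginary frequency of 517i cm-1. Where the saddle point lies along the way from reactant to product is now settled: the blind forecast that the transition state would be late does not hold: the transition state is central.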